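Study notes, one step: `COC(=O)[CH:8]=[N+:6]=[N-:9].Brc1ccc(C[C:1]#[CH:2])cc1>>COC(=O)[C@@H:8]1[N:6]=[N:9][C:1](Cc2ccc(Br)cc2)=[CH:2]1`.

On seeing the two structures, the forecaster thought that a diazo ester and an unactivated terminal alkyne would make a pairing with no strong donor-acceptor match. The step drawn here, read from left to right, is a 1,3-dipolar cycloaddition of a diazo compound to an alkyne. Partner A is `COC(=O)[CH:8]=[N+:6]=[N-:9]`, which bears N6, C8 and N9, and partner B is `[CH:2]#[C:1]Cc1ccc(Br)cc1`, which bears C1 and C2.

What the drawing gives. C8 carries the ester group and one hydrogen and is joined to N6, and N6 is joined to the terminal nitrogen N9. C1 carries the bromobenzyl group through its methylene, and C2 is the alkyne end with the hydrogen on it. C8-C2 forms and N9-C1 forms, so a ring of five atoms closes from C8, N6, N9, C1 and C2. Three of those atoms come from the diazo unit and two from the alkyne. The drawn product has a double bond between N6 and N9, another between C1 and C2, a single bond in place of the double bond between C8 and N6, and a hydrogen still on C8, which is now a stereocentre.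

The forecaster reasoned that the alkyne would lack the polarisation to let one new bond run far beyond the other. It expected C8-C2 to be somewhat tighter than N9-C1 at the transition state. The forecaster argued that C2 would be the easier carbon to reach and that C8 would be the more nucleophilic end of the dipole. It also expected the benzyl group on C1 to get in the way at that end. The forecaster pictured both bonds still long relative to their product values, and it concluded that the transition state would be early. The forecaster reasoned that the missing match and the unactivated alkyne would decide the height of the barrier, counted from a weakly bound complex of the two partners.

Now the calculation. The path runs in one stage. The optimised saddle point has C8-C2 measuring 2.20 Å at the transition state, and the forecast of 2.20 Å for C8-C2 is exactly the calculated value and counts as a hit. On the nitrogen side the same structure shows N9-C1 measuring 2.25 Å; the forecast of 2.42 Å for N9-C1 is 0.17 Å longer than the calculated value. For scale, the closed ring has C8-C2 measuring 1.49 Å at the product end of the path and N9-C1 measuring 1.44 Å.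

Next, the bonding. Bond orders are Wiberg bond orders in the IAO basis and charges are IAO charges, at B3LYP-D3(BJ)/def2-SVP. The bond order of C8-C2 at the transition state, 0.33, and that of N9-C1, 0.29, are about the same. The bonds already drawn in the partners stand at C8-N6 with a bond order of 1.25 at the transition state, C2-C1 with a bond order of 2.51 and N6-N9 with a bond order of 2.28. C8-C2 has covered 32% of the way to its product bond order, and N9-C1 has covered 27% of the way to its product bond order. The two forming bonds have made 29% of their change in bond order on average, and the step has a synchronicity of 0.91 at the transition state. The blind forecast that the transition state would be early holds: this is an early transition state.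

Charge between the two molecules comes next: partner A has given up 0.04 e of charge at the transition state, and partner B has taken up 0.04 e of charge at the transition state. At C8 the path shows a charge of -0.27 e on C8 at the reactant end of the path beside a charge of -0.17 e on C8 at the transition state.

The energy side comes last. Energies are given in free energy (harmonic, 1 atm) at M06-2X/def2-TZVP//B3LYP-D3(BJ)/def2-SVP in the gas phase and a barrier is counted from the complex of the two partners, unless something else is named. The ring closure comes with a -32.3 kcal/mol reaction energy between the minima at the two ends of the path, in free energy (harmonic, 1 atm) at M06-2X/def2-TZVP//B3LYP-D3(BJ)/def2-SVP in the gas phase.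

What does it cost to distort the two partners into this shape? The electronic distortion energy of partner B at B3LYP-D3(BJ)/def2-SVP in the gas phase, 10.7 kcal/mol, is smaller than that of partner A, 22.5 kcal/mol.

Next, solvent. At B3LYP-D3(BJ)/def2-SVP, in electronic energy, the SMD (solvation model based on density) continuum model of acetonitrile in place of the gas phase raises the barrier, counted from the separated molecules, by 2.1 kcal/mol. At B3LYP-D3(BJ)/def2-SVP, in electronic energy, the SMD (solvation model based on density) continuum model of toluene in place of the gas phase raises the barrier, counted from the separated molecules, by 1.1 kcal/mol.

And the barrier itself, across the levels? Level after level on the same structures (the saddle point and the minima on both sides, from B3LYP-D3(BJ)/def2-SVP), the barrier in free energy (harmonic, 1 atm) above the complex of the two partners in the gas phase reads 25.3 kcal/mol at B3LYP-D3(BJ)/def2-SVP, 24.0 kcal/mol at PBE0-D3(BJ)/def2-SVP, 24.6 kcal/mol at PBE0-D3(BJ)/def2-TZVP, 28.5 kcal/mol at ωB97X-D/def2-SVP and 29.9 kcal/mol at M06-2X/def2-TZVP. The blind forecast of 24.0 kcal/mol for the barrier in free energy (harmonic, 1 atm) above the complex of the two partners at M06-2X/def2-TZVP//B3LYP-D3(BJ)/def2-SVP in the gas phase lies 5.9 kcal/mol under the calculated value.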